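Reading this as a synthetic chemist, I start with what hangs on the reacting atoms. The reaction on my desk is `CC(=O)[C:7](C)=[N+:3]=[N-:4].C[C:9]#[C:8]c1cccnc1>>CC(=O)[C@@:7]1(C)[N:3]=[N:4][C:8](c2cccnc2)=[C:9]1C`. The diazo carbon C7 carries an acetyl group and a methyl group, with N3 and then N4 beyond it. The alkyne has a substituent at each end: C9 carries a methyl group and C8 carries a pyridine ring.

As drawn, from left to right, this step is a 1,3-dipolar cycloaddition of a diazo compound to an alkyne.

Comparing the two sides, C7-C9 and N4-C8 are the new bonds. C7-N3 drops to a single bond, and C9-C8, triple on the left, is drawn double on the right. The product has a ring of five atoms. C7 sits in that ring holding both its acetyl and its methyl group, and the pyridine ring stays on C8.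

The saddle point and the minima on both sides were optimised at B3LYP-D3(BJ)/def2-SVP. At the saddle point the reacting atoms form a ring of five atoms, and the carbonyl group on C7 is s-trans. Every other level here is a single point on those same geometries. Energies are given in electronic energy at B3LYP-D3(BJ)/def2-SVP in the gas phase and a barrier is counted from the separated molecules, unless something else is named. How far does the barrier differ from level to level, and how high is it at each one?

Taking the levels by name, with B3LYP-D3(BJ)/def2-SVP as the reference, B3LYP-D3(BJ)/def2-TZVP//B3LYP-D3(BJ)/def2-SVP gives a barrier, counted from the separated molecules, that is 3.2 kcal/mol higher, in electronic energy in the gas phase. Next, with B3LYP-D3(BJ)/def2-SVP as the reference, M06-2X/6-31G(d)//B3LYP-D3(BJ)/def2-SVP gives a barrier, counted from the separated molecules, that is 2.1 kcal/mol higher, in electronic energy in the gas phase. Last, with B3LYP-D3(BJ)/def2-SVP as the reference, M06-2X/6-311+G(d,p)//B3LYP-D3(BJ)/def2-SVP gives a barrier, counted from the separated molecules, that is 3.2 kcal/mol higher, in electronic energy in the gas phase.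

Now for the barriers themselves. The geometry's own level has a barrier that comes to 14.5 kcal/mol above the separated molecules, in electronic energy at B3LYP-D3(BJ)/def2-SVP in the gas phase. The first single point has a barrier that comes to 17.7 kcal/mol above the separated molecules, in electronic energy at B3LYP-D3(BJ)/def2-TZVP//B3LYP-D3(BJ)/def2-SVP in the gas phase. Next comes a barrier that comes to 16.6 kcal/mol above the separated molecules, in electronic energy at M06-2X/6-31G(d)//B3LYP-D3(BJ)/def2-SVP in the gas phase. The last one on my list has a barrier that comes to 17.7 kcal/mol above the separated molecules, in electronic energy at M06-2X/6-311+G(d,p)//B3LYP-D3(BJ)/def2-SVP in the gas phase.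

What about the far end of the path, the product set against the two starting molecules? The geometry's own level has a reaction energy that comes to -45.9 kcal/mol between the separate, relaxed molecules of the two sides, in electronic energy at B3LYP-D3(BJ)/def2-SVP in the gas phase. The first single point has a reaction energy that comes to -39.5 kcal/mol between the separate, relaxed molecules of the two sides, in electronic energy at B3LYP-D3(BJ)/def2-TZVP//B3LYP-D3(BJ)/def2-SVP in the gas phase. Next comes a reaction energy that comes to -51.4 kcal/mol between the separate, relaxed molecules of the two sides, in electronic energy at M06-2X/6-31G(d)//B3LYP-D3(BJ)/def2-SVP in the gas phase. The last one on my list has a reaction energy that comes to -47.1 kcal/mol between the separate, relaxed molecules of the two sides, in electronic energy at M06-2X/6-311+G(d,p)//B3LYP-D3(BJ)/def2-SVP in the gas phase.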